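`[c:7]1(c2ccn(Cc3cc(C(F)(F)F)ccc3)c(c2ccc1-n1cnc(C)c1)=O)[O-:4].C[CH2:3][Br:1]`

What is the barrier of the step below, and how long are O4-C3 and C3-Br1 at its transition state? The forecaster could see the structures, the bonds that change, the level and the medium, and it could see none of the calculation's numbers. The step as drawn is `[c:7]1(c2ccn(Cc3cc(C(F)(F)F)ccc3)c(c2ccc1-n1cnc(C)c1)=O)[O-:4].C[CH2:3][Br:1]>>[CH2:3](C)[O:4][c:7]1c(ccc2c(=O)n(Cc3cccc(c3)C(F)(F)F)ccc21)-n1cc(C)nc1.[Br-:1]`. The step is a halide displacement at carbon by an aryloxide. In the substrate the formal negative charge sits on O4, which is bonded to the ring carbon C7. In the bromoethane C3 is the methylene carbon and carries Br1. O4-C3 forms and C3-Br1 breaks, and bromide is the second product.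

The forecaster reasoned that the aryloxide oxygen would be a fairly weak nucleophile for a bare anion. It reasoned that the charge would spread into the fused ring and, mistakenly, toward the lactam carbonyl, which is meta to O4 and cannot take up the charge by resonance. The forecaster thought that the imidazolyl substituent on the neighbouring ring carbon would stabilise the anion further. The forecaster concluded that attack on a primary bromide should cost more than it would for simple alkoxides. It guessed a figure for the barrier on these grounds. The forecaster judged the step clearly exothermic because a strong carbon-oxygen bond would form and bromide would be a very stable anion. It reasoned that this would favour a transition state somewhat early to central. The forecaster thought that the weak nucleophile would keep the geometry from being very early. The forecaster then guessed one length for O4-C3 and one for C3-Br1.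

The zero is the complex of both partners, in gas-phase electronic energy, where nothing else is named. The neural network potential OrbMol v2 yielded the structures and energies.

Now the height of the step. The calculation shows a barrier of 19.3 kcal/mol. The blind guess of 18.0 kcal/mol for the barrier came out 1.3 kcal/mol too low. One starting conformer lies behind the barrier.

The saddle point itself comes next. Wiberg bond orders and charges were computed with GFN2-xTB. Its three reacting atoms stand with O4-C3-Br1 at 165° in the transition structure. The two changing bonds appear there with an O4-C3 bond order of 0.34 at the saddle and a C3-Br1 bond order of 0.48, and the ring carbon's bond to oxygen shows a C7-O4 bond order of 1.32. As for the two partners, the substrate has given up charge at the transition state, and the bromoethane has taken up charge at the transition state.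

That leaves the lengths, beginning with the new bond. The product has O4-C3 at 1.45 Å at the product end of the path, and the computed saddle point shows O4-C3 at 2.01 Å at the transition state. The guess of 2.02 Å for O4-C3 came out 0.01 Å too long.

On the bromine side, the reactant has C3-Br1 at 1.97 Å at the start of the path, and the computed saddle point has C3-Br1 at 2.51 Å at the saddle. The guess of 2.36 Å for C3-Br1 came out 0.15 Å too short. The potential approximates ωB97M-V/def2-TZVPD.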